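Two bonds have to be dealt with in `C=[C:1]=[C:7]=[C:9]([NH2:5])[CH3:8]>>C=[C:1]=[C:7]([C-:9]=[NH2+:5])[CH3:8]`: C8-C7 has to be made and C8-C9 has to be broken. The steps of its class are taken from two public data sets and computed anew: those in which the same pattern of bonds between the same elements forms, breaks and changes in order.

The left side is a butatriene, a chain of four carbons joined by three double bonds in a row: an unlabelled methylene end, then C1, C7 and C9. The chain stops at C9, and that carbon carries two groups: the amino group, whose nitrogen is N5 with its two hydrogens, and the methyl group, whose carbon is C8. C1 and C7 carry no substituents; each has only its two chain neighbours. So every substituent on the chain stands on the one end carbon, and the other end is a bare methylene.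

The methyl carbon C8 has to leave C9 and end up on C7, the neighbouring carbon along the chain. It takes its three hydrogens with it, and no hydrogen changes place anywhere in the step: the two on N5 stay on N5, and the two on the methylene end stay there. Neither drawn structure has a ring. At the saddle point the reacting atoms C7, C8 and C9 form a ring of three, and the change at C9-N5 lies outside that ring.

On the right side C7 carries the methyl group, and C9-C7 drops to a single bond while C9-N5 rises to a double bond. C9 has two neighbours left, N5 and C7, and as drawn bears a formal negative charge; N5 bears a formal positive charge. The two charges cancel, so the molecule is neutral, as on the left. The methylene end, C1 and C7 are drawn as an allene.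

On geometries from B3LYP-D3(BJ)/def2-SVP throughout: electronic energies in the gas phase, with barriers from the minimum at the reactant end of the path. The barrier of this step: 74.7 kcal/mol at B3LYP/def2-SVP; 74.4 kcal/mol at B3LYP-D3(BJ)/def2-SVP; the move, -0.3 kcal/mol. Among the 116 steps of its class computed alike the median move is -0.1 kcal/mol; between -0.6 kcal/mol and +0.3 kcal/mol lie eight of ten: this step lies inside that span. Between B3LYP/def2-SVP and B3LYP-D3(BJ)/def2-SVP the class's median move is small, -0.1 kcal/mol: on a next step of this class computed alike it is the allowance that counts: 0.5 kcal/mol around the barrier at B3LYP/def2-SVP with the median added, as in eight of ten or more of these steps. For this step the sum is 74.6 kcal/mol and the barrier at B3LYP-D3(BJ)/def2-SVP 74.4 kcal/mol: 0.2 kcal/mol apart, within the allowance; without the median added the miss is 0.3 kcal/mol; this step is one of the 116 steps counted.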